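`[H]/N=[C:9](\C)[C@H:2](O)[C:6](N)=[O:5]`

Bonds to keep straight for this step: C9-O5 forms and C2-C9 breaks. Alongside these, C2-C6 rises to a double bond and C6-O5 drops to a single bond. The full labelled reaction is `[H]/N=[C:9](\C)[C@H:2](O)[C:6](N)=[O:5]>>[H]/N=[C:9](\C)[O:5]/[C:6](N)=[CH:2]/O`.

Reading the reactant `[H]/N=[C:9](\C)[C@H:2](O)[C:6](N)=[O:5]`: C2 carries the hydroxyl group and sits between the imine carbon C9 and the amide carbon C6. O5 is the amide oxygen on C6. The imine carbon, with its methyl group, leaves C2 and ends up on O5. In the product `[H]/N=[C:9](\C)[O:5]/[C:6](N)=[CH:2]/O`, C9 is bonded to O5, and C2 is now an alkene carbon that keeps its hydroxyl group and its hydrogen. So the imidoyl group has moved from carbon to oxygen across the C2-C6-O5 unit.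

At the saddle point the reacting atoms C9, C2, C6 and O5 form a ring of four atoms. The saddle point and the minima on both sides of it were optimised at B3LYP-D3(BJ)/def2-SVP in the gas phase; the two other levels are single points on those geometries.

Questions for these notes: how high is the barrier at the geometry's own level, and what do the two other levels give for it? What is the reaction energy at each of the three?

Convention before any energy: energies are given in electronic energy at B3LYP-D3(BJ)/def2-SVP in the gas phase, unless something else is named, and a barrier is counted from the minimum at the reactant end of the path.

For the barrier, on the geometries optimised at B3LYP-D3(BJ)/def2-SVP, the saddle point's and those of the minima on both sides, the barrier in electronic energy above the minimum at the reactant end of the path in the gas phase comes to 70.6 kcal/mol at B3LYP-D3(BJ)/def2-SVP, 73.0 kcal/mol at M06-2X/def2-TZVP and 72.5 kcal/mol at ωB97M-V/def2-TZVP.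

Now the reaction energies, in the same order of levels. The geometry's own level comes with a reaction energy of 32.5 kcal/mol in electronic energy between the minima at the two ends of the path at B3LYP-D3(BJ)/def2-SVP in the gas phase. The next single point has a reaction energy of 30.2 kcal/mol in electronic energy between the minima at the two ends of the path at M06-2X/def2-TZVP//B3LYP-D3(BJ)/def2-SVP in the gas phase. The remaining one has a reaction energy of 32.5 kcal/mol in electronic energy between the minima at the two ends of the path at ωB97M-V/def2-TZVP//B3LYP-D3(BJ)/def2-SVP in the gas phase.

Then the shifts in the barrier against the geometry's own level. For this saddle point, going from B3LYP-D3(BJ)/def2-SVP to M06-2X/def2-TZVP//B3LYP-D3(BJ)/def2-SVP, in electronic energy in the gas phase, raises the barrier, counted from the minimum at the reactant end of the path, by 2.4 kcal/mol. For the other single point, going from B3LYP-D3(BJ)/def2-SVP to ωB97M-V/def2-TZVP//B3LYP-D3(BJ)/def2-SVP, in electronic energy in the gas phase, raises the barrier, counted from the minimum at the reactant end of the path, by 1.9 kcal/mol.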